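What has to be known first is what stands on the page: `C/[N+:4]([CH2-:3])=[CH:1]/C.COC(=O)C[C:5]#[CH:6]>>COC(=O)C[C:5]1=[CH:6][CH2:3][N:4](C)[C@@H:1]1C`. The first thing the forecaster reasoned was that this ylide would be high in energy and rich in electrons. The step drawn here, read from left to right, is a 1,3-dipolar cycloaddition of an azomethine ylide to an alkyne. Partner A is `[CH2-:3]/[N+:4](C)=[CH:1]\C`, which bears C1, C3 and N4, and partner B is `[CH:6]#[C:5]CC(=O)OC`, which bears C5 and C6.

What can be read off the drawing with no calculation at all? Two bonds must form, C1-C5 and C3-C6, and the product is a five-membered ring of C1, C3, N4, C5 and C6. C1 carries a methyl group and N4 carries another, while C3 is a bare methylene. C6 is the terminal carbon of the alkyne, and C5 carries the methylene linked to the ester group. That much is certain, and the rest has to be argued.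

The forecaster reasoned that the alkyne would be essentially unactivated with only that methylene and ester on it. It thought that the filled orbital of the ylide should donate into the empty orbital of the alkyne. Which end should then bond more readily? The forecaster argued that the filled orbital should be largest on C3 and that the empty orbital should be larger on C6 than on C5. It reasoned that the substituents on C1 and C5 would make that pairing the harder one. It concluded that C3-C6 should be clearly more advanced than C1-C5 at the transition state.

How far along should that point lie? The forecaster reasoned that a high-energy ylide and a strongly exothermic closure should give an early transition state. Both forming bonds should still be long there, with C3-C6 the shorter and C1-C5 the longer of the two. How high should the climb be? The forecaster judged that so reactive a dipole should face an easy electronic climb. It expected the loss of translational and rotational freedom from separated molecules to add a further entropic cost.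

Each of these claims can now be put to the calculation. Which pair of frontier orbitals faces the narrower gap? The gap from the HOMO of partner A to the LUMO of partner B at B3LYP-D3(BJ)/def2-SVP, 4.1 eV, is smaller than the gap from the HOMO of partner B to the LUMO of partner A at B3LYP-D3(BJ)/def2-SVP, 7.6 eV. Is there a single saddle point on the way to the ring? The structure found has a single imaginary frequency of 323i cm-1, and the path runs in one stage. At the transition state the reacting atoms form a ring of five atoms.

What is the distance at C1-C5? The optimised structure has a C1-C5 distance of 2.50 Å at the transition state. The forecast of 2.48 Å for C1-C5 proved 0.02 Å too short, which counts as a hit. Now the other new bond: the same structure has a C3-C6 distance of 2.46 Å. The forecast of 2.22 Å for C3-C6 proved 0.24 Å too short. Where do these two bonds end up? The product end of the path shows a C1-C5 distance of 1.52 Å at the product end of the path and a C3-C6 distance of 1.50 Å.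

Distances need a second measure. Charges are IAO charges and bond orders are Wiberg bond orders in the IAO basis, at B3LYP-D3(BJ)/def2-SVP. And how much charge has crossed between the partners? Partner A has given up 0.15 e of charge at the transition state, and partner B has taken up 0.15 e of charge at the transition state. What do the bonds themselves show? The saddle point has a C1-C5 bond order of 0.21 at the transition state and a C3-C6 bond order of 0.24. Among the bonds already present, it has a C1-N4 bond order of 1.33, a C3-N4 bond order of 1.34 and a C5-C6 bond order of 2.62. C1-C5 has covered 19% of the way to its product bond order, and C3-C6 has covered 22% of the way to its product bond order. The two forming bonds have made 20% of their change in bond order on average. The blind forecast that the transition state would be early holds: this is an early transition state.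

One question remains, the height of the climb. The setting, unless another is named: free energy (low modes after Grimme, 1 M), ωB97M-V/def2-TZVP//B3LYP-D3(BJ)/def2-SVP, the gas phase, with a barrier measured from the separated molecules. Over the whole step the calculation arrives at a reaction energy that comes to -69.6 kcal/mol in free energy (low modes after Grimme, 1 M) between the separate, relaxed molecules of the two sides at ωB97M-V/def2-TZVP//B3LYP-D3(BJ)/def2-SVP in the gas phase. For the crossing of the saddle point it gives a 12.8 kcal/mol barrier in free energy (low modes after Grimme, 1 M) above the separated molecules at ωB97M-V/def2-TZVP//B3LYP-D3(BJ)/def2-SVP in the gas phase. The blind forecast of 22.0 kcal/mol for the barrier in free energy (low modes after Grimme, 1 M) above the separated molecules at ωB97M-V/def2-TZVP//B3LYP-D3(BJ)/def2-SVP in the gas phase proved 9.2 kcal/mol too high.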